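Three bonds have to break and one has to form in `O/[C:2](=[N:8]/[H])[NH:9][CH2:6][CH3:1]>>[NH:9]=[CH2:6].[CH4:1].O[C:2]#[N:8]`. N8-H8 breaks, N9-C2 breaks, C6-C1 breaks and C1-H8 forms. H8 leaves N8 and ends up on C1, the methyl carbon. N9 is the nitrogen that bridges C2 and C6, and it stays with C6 as C6-N9 rises to a double bond. C2 keeps its hydroxyl group and keeps N8, and C2-N8 is drawn as a triple bond on the right. One molecule goes in and three fragments come out. Walk round H8, N8, C2, N9, C6 and C1: at the saddle point these reacting atoms form a ring of six atoms.

The saddle point and the minima on both sides were optimised at B3LYP-D3(BJ)/def2-SVP, and every other level here is a single point on those structures. What does it take to reach that saddle point? What does the step come to from one end to the other? And how far apart do the levels land for this one step?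

What follows is electronic energy at B3LYP-D3(BJ)/def2-SVP in the gas phase wherever nothing else is named, with each barrier counted from the minimum at the reactant end of the path. The calculation gives a barrier in electronic energy above the minimum at the reactant end of the path at B3LYP-D3(BJ)/def2-SVP in the gas phase that comes to 85.7 kcal/mol. For the step from end to end, it finds a 29.3 kcal/mol reaction energy in electronic energy between the minima at the two ends of the path at B3LYP-D3(BJ)/def2-SVP in the gas phase.

The next single point leaves out the dispersion term and keeps the basis set. Here the saddle point stands at a barrier in electronic energy above the minimum at the reactant end of the path at B3LYP/def2-SVP//B3LYP-D3(BJ)/def2-SVP in the gas phase that comes to 86.1 kcal/mol. The two ends of the step are separated by a 27.2 kcal/mol reaction energy in electronic energy between the minima at the two ends of the path at B3LYP/def2-SVP//B3LYP-D3(BJ)/def2-SVP in the gas phase. At B3LYP-D3(BJ)/def2-SVP, in electronic energy, the D3(BJ) dispersion term moves the barrier, counted from the minimum at the reactant end of the path, by 0.4 kcal/mol, which counts as about the same.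

Now a different functional and a different basis set come in, with M06-2X/def2-TZVP. For the same step, this single point yields a barrier in electronic energy above the minimum at the reactant end of the path at M06-2X/def2-TZVP//B3LYP-D3(BJ)/def2-SVP in the gas phase that comes to 91.6 kcal/mol. From end to end it comes out with a 30.3 kcal/mol reaction energy in electronic energy between the minima at the two ends of the path at M06-2X/def2-TZVP//B3LYP-D3(BJ)/def2-SVP in the gas phase. Going from B3LYP-D3(BJ)/def2-SVP to M06-2X/def2-TZVP//B3LYP-D3(BJ)/def2-SVP, in electronic energy in the gas phase, raises the barrier, counted from the minimum at the reactant end of the path, by 5.9 kcal/mol.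

One more single point on the same structures remains. Its answer for the climb is a barrier in electronic energy above the minimum at the reactant end of the path at ωB97M-V/def2-TZVP//B3LYP-D3(BJ)/def2-SVP in the gas phase that comes to 92.1 kcal/mol. For the step from end to end, there is a 30.5 kcal/mol reaction energy in electronic energy between the minima at the two ends of the path at ωB97M-V/def2-TZVP//B3LYP-D3(BJ)/def2-SVP in the gas phase. Going from B3LYP-D3(BJ)/def2-SVP to ωB97M-V/def2-TZVP//B3LYP-D3(BJ)/def2-SVP, in electronic energy in the gas phase, raises the barrier, counted from the minimum at the reactant end of the path, by 6.4 kcal/mol.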